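Question: which bonds change in `CC(C)(OC(F)(F)F)[C:5]#[CH:2].C1CO[BH:3]O1>>CC(C)(OC(F)(F)F)/[CH:5]=[CH:2]/[B:3]1OCCO1`, and what stands at the reacting atoms on each side?

Answer: C2-B3 and C5-H3 have to be made, and B3-H3 has to be broken. The step drawn here, read from left to right, is a hydroboration of an alkyne by a free monomeric borane, boron and hydrogen adding to one side over four centres.

One reactant, `[CH:2]#[C:5]C(C)(C)OC(F)(F)F`, is a terminal alkyne. C2 is its end carbon and carries one hydrogen. C5 is the inner carbon of the triple bond and carries no hydrogen; its other neighbour is a carbon bearing two methyl groups and an oxygen, and that oxygen carries a trifluoromethyl group. The other reactant, `[BH:3]1OCCO1`, is a cyclic borane whose five-membered ring holds one boron, two oxygens and two methylene carbons. B3 stands in that ring between the two oxygens, and H3 is its third substituent.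

The product, `CC(C)(/[CH:5]=[CH:2]/[B:3]1OCCO1)OC(F)(F)F`, is an alkene in which C2-C5, triple in the alkyne, is drawn as a double bond. H3 passes from B3 to the inner carbon C5, and boron ends up on the end carbon C2. C2 now bears B3 and its own hydrogen, while C5 bears the former H3 and the carbon with the two methyl groups and the ether oxygen. B3 has three neighbours in the product: C2 and the two ring oxygens. The double bond is drawn trans: B3 on C2 and the ether-bearing carbon on C5 stand on opposite sides of it, and B3 and H3 stand on the same side.

The geometries come from B3LYP-D3(BJ)/def2-SVP and stay the same at both levels; all energies are electronic energies in the gas phase; a reaction energy is the difference between the separate, relaxed molecules of the two sides. From M06-2X/def2-TZVP to ωB97M-V/def2-TZVP this step's reaction energy goes from -50.3 kcal/mol to -52.3 kcal/mol, a shift of -2.0 kcal/mol. Among the 155 steps counted for this class, the shift has its median at -1.9 kcal/mol; -2.3 kcal/mol to -1.5 kcal/mol holds eight of ten; this step is among those counted and lies inside that span. For a further step in this class, take 1.9 kcal/mol off its reaction energy at M06-2X/def2-TZVP to estimate the one at ωB97M-V/def2-TZVP, give or take 0.4 kcal/mol, as far as that span reaches from the median; it is the shift's spread that the margin measures: how near either level comes to the true value is another matter. This step by the rule: -50.3 kcal/mol less 1.9 kcal/mol comes to -52.2 kcal/mol; the calculation at ωB97M-V/def2-TZVP has -52.3 kcal/mol, a gap of 0.1 kcal/mol, inside the margin; without the median shift the two values lie 2.0 kcal/mol apart.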